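What has to happen in `c1cncc(C[C:7]#[CH:6])c1.C[S:8][OH:3]>>C[S@:8]([C:7](Cc1cccnc1)=[CH2:6])=[O:3]`, and how high is the barrier of this step?

Two bonds have to be made, C6-H3 and C7-S8, and one has to be broken, O3-H3. The step drawn here, read from left to right, is a syn addition of a sulfenic acid to an alkyne over five centres, giving the vinyl sulfoxide. Start with the alkyne, `[CH:6]#[C:7]Cc1cccnc1`. C6 is its terminal carbon and bears one hydrogen of its own. C7, the inner alkyne carbon, bears a methylene group, and that group links it to a six-membered pyridine ring, with one ring carbon between the point of attachment and the ring nitrogen. The partner is the sulfenic acid `C[S:8][OH:3]`, in which S8 bears a methyl group and O3, and O3 bears H3. In the product, `[CH2:6]=[C:7](Cc1cccnc1)[S@@:8](C)=[O:3]`, C6 is a methylene end carrying the former H3, and C6-C7 is drawn as a double bond. C7 now bears S8, which makes S8 the link between the methyl group, the vinyl carbon and O3. The oxygen has lost its hydrogen and is drawn doubly bonded to sulfur, and S8 is drawn as a stereocentre.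

Electronic energies in the gas phase, barriers from the separated molecules; both levels on geometries from B3LYP-D3(BJ)/def2-SVP. -9.3 kcal/mol: by so much this step's barrier moves from B3LYP/def2-SVP, 13.6 kcal/mol, to B3LYP-D3(BJ)/def2-SVP, 4.3 kcal/mol. The moves of 338 steps computed alike in its class have the median -6.4 kcal/mol; the middle eight tenths reach from -9.1 kcal/mol to -5.1 kcal/mol: this step lies under the lower end of that span. Take what B3LYP/def2-SVP gives for the barrier of a next step computed alike, add the class's median, and the result estimates the B3LYP-D3(BJ)/def2-SVP barrier within an allowance of 2.7 kcal/mol: for eight of ten or more of the counted steps the allowance was enough. Taken as it is, this step's barrier at B3LYP/def2-SVP misses the one at B3LYP-D3(BJ)/def2-SVP by 9.3 kcal/mol; the median puts the sum at 7.2 kcal/mol, a distance of 2.9 kcal/mol: outside the allowance. This step belongs to the 338 steps counted.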